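Notes for later, on one step as drawn: `CCc1nc2N(c3c(C)cc(cc3C)C)C(=O)CCn2c1C(N(C[CH:4]=[CH2:7])CC=C)=O.c1([C:5]#[N+:1][O-:6])ccc(F)cc1>>c1c(ccc([C:5]2[CH2:7][C@H:4](CN(C(=O)c3n4CCC(N(c4nc3CC)c3c(cc(C)cc3C)C)=O)CC=C)[O:6][N:1]=2)c1)F`.

On seeing these structures the forecaster thought the alkene would be essentially unactivated, since the amide nitrogen would sit one methylene group away from it. The forecaster saw the structures, the changing bonds, the method and the questions, but no number.

As drawn, the step is a cycloaddition of a nitrile oxide to a terminal alkene.

Reading the drawing: the substrate has two alkene arms on the amide nitrogen, and only the arm with C4 and C7 reacts. The fluorophenyl nitrile oxide brings the chain C5, N1, O6. C7-C5 and C4-O6 form. The product carries a new five-membered ring, and the other alkene arm stands unchanged.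

Back to the reasoning for the barrier. The forecaster reasoned that the para-fluoro group should change the reactivity of the dipole very little. It expected a barrier close to that of a simple aryl nitrile oxide adding to a terminal alkene. The forecaster argued that the linear dipole should gain a great deal on bending (a mistake, since bending it costs energy) and that a strongly exothermic reaction should help as well. The forecaster thought dispersion contact between the aromatic ring of the dipole and the large substrate should lower the barrier. Electrostatic contact with the amide and the polar bicyclic core could add to that, and this should pull the barrier somewhat below the value for a small alkene.

For the lengths, the forecaster reasoned that C7-C5 should be the shorter forming bond at the transition state, since the unhindered terminal carbon C7 would meet the carbon end of the dipole, where the largest orbital coefficient should sit. The forecaster argued that C4-O6 should be longer even for the smaller oxygen, since the oxygen end should be slower to bond and C4 should be more hindered.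

Now the calculation.

Both energies and geometries rest on a neural network potential, OrbMol v2. The potential mimics ωB97M-V/def2-TZVPD. A small network taught on similar steps at the potential's target DFT level corrected both geometries and energies. The zero is the separated molecules, in gas-phase electronic energy.

The computation shows an activation barrier of 6.1 kcal/mol. The blind forecast of 10.0 kcal/mol for the barrier lies 3.9 kcal/mol over the calculated value. A single initial conformer stands behind the barrier.

Across the whole step there is an energy of reaction of -56.2 kcal/mol, between the separated, relaxed molecules of the two sides.

Next, the geometry and the bonding. Charges and Wiberg bond orders are from GFN2-xTB. For the three bonds that lose computed order, the optimised structure has a C7-C4 bond order of 1.70 in the transition state, a C5-N1 bond order of 2.07 and an N1-O6 bond order of 1.37, though this last bond is drawn single on both sides. The substrate has given up electron density at the saddle point, and the fluorophenyl nitrile oxide has taken up electron density at the saddle point.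

Then the two new bonds, carbon-carbon one to begin with. The calculation shows a C7-C5 length of 1.51 Å at the product end. Beside that stand a C7-C5 bond order of 0.26 in the transition structure and a C7-C5 distance of 2.18 Å in the transition state. The forecast of 2.25 Å for C7-C5 is 0.07 Å longer than the calculated value.

On the carbon-oxygen bond, the computed structure gives C4-O6 at 1.44 Å in the path's last minimum. Its partner numbers are a C4-O6 bond order of 0.19 at the transition state and a C4-O6 distance of 2.27 Å in the transition structure. The forecast of 2.45 Å for C4-O6 is 0.18 Å longer than the calculated value.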